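`CC(=O)c1ccc(/[CH:2]=[CH:5]/[CH2:9][N:6]=[N+:8]=[N-:1])cc1`

Take the drawing and look at what sits on the reacting atoms: C2 carries a benzene ring with an acetyl group at the position para to the chain, and C9, a methylene carbon, carries the azide group through N6. Here is the step: `CC(=O)c1ccc(/[CH:2]=[CH:5]/[CH2:9][N:6]=[N+:8]=[N-:1])cc1>>CC(=O)c1ccc([C@H:2]([CH:5]=[CH2:9])[N:1]=[N+:8]=[N-:6])cc1`. The step drawn here, read from left to right, is a [3,3]-sigmatropic shift of an allylic azide (Winstein rearrangement).

What is the molecule on the left? It is an open chain of three carbons, C2, C5 and C9, attached to the ring at C2. C2 and C5 are joined by a double bond, drawn trans, and a chain of three nitrogens, N6, N8 and N1, hangs on C9. N8 stands in the middle of that chain with the formal positive charge, and N1 is its free end with the formal negative charge.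

And the molecule on the right? It is an isomer of the left-hand molecule, with the nitrogen chain on C2, attached through N1, and a vinyl group on C2 made up of C5 and C9. Which bond is new? N1-C2 forms, joining the former free end of the nitrogen chain to the carbon that bears the ring. Which bond is gone? N6-C9 breaks. Within the carbon chain, C5-C2 drops to a single bond and C9-C5 rises to a double bond, with C9 as the methylene end. Where is the formal negative charge on the right? It stands on N6, the free end of the chain in the product. What does C2 hold on that side? It has four different partners, namely hydrogen, the ring, C5 and N1, and it is drawn as a stereocentre with one configuration.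

Only the level of the energy changes: the geometries are those of B3LYP-D3(BJ)/def2-SVP; the energies are electronic, in the gas phase; reaction energies are differences between the reactant and the product, each at its lowest located minimum. For this step the calculation gives a reaction energy of 3.3 kcal/mol at M06-2X/def2-TZVP and of 2.5 kcal/mol at ωB97M-V/def2-TZVP; the shift is -0.8 kcal/mol. Within the class, over 108 counted steps, the shift has its median at -0.7 kcal/mol; -1.0 kcal/mol to -0.1 kcal/mol holds eight of ten; this step is among those counted and lies inside that span. On a further step of the class, the class's rule gives its reaction energy at ωB97M-V/def2-TZVP as the one at M06-2X/def2-TZVP less 0.7 kcal/mol, allowing 0.6 kcal/mol (how far the span above reaches from its median); that margin is on the change of level alone. Applied to this step, the rule turns 3.3 kcal/mol into 2.6 kcal/mol (less 0.7 kcal/mol); at ωB97M-V/def2-TZVP the calculation gives 2.5 kcal/mol; the difference, 0.1 kcal/mol, is inside the margin.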